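Here is the step I have to think through: `C/[N:3]=[CH:6]/[CH:9]=[CH:1]\[O:7][C:2](=O)c1ccccc1Cl>>C[N:3](/[CH:6]=[CH:9]\[CH:1]=[O:7])[C:2](=O)c1ccccc1Cl`. N3-C2 has to form and O7-C2 has to break. C2 carries its carbonyl oxygen and a chlorinated benzene ring on both sides, and its third neighbour changes from O7 to N3. I trace the chain between those two atoms. It runs N3, C6, C9, C1, O7, and N3 also bears a methyl group. C2 has to travel from one end of that chain to the other. The drawing moves the double bonds as well. C6-C9 rises to a double bond. C1-O7 rises to a double bond. N3-C6 drops to a single bond. C9-C1 drops to a single bond. As drawn, from left to right, this step is a 1,5-shift of an acyl group from oxygen to nitrogen.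

How high is the saddle point between these two ends? And what exactly do I mean when I say the barrier? Does it stay put when I change what I count? I fix my terms now: energies are given in electronic energy at ωB97M-V/def2-TZVP//B3LYP-D3(BJ)/def2-SVP in the gas phase, unless something else is named, and a barrier is counted from the reactant at its lowest located minimum. My starting number is a barrier in electronic energy above the reactant at its lowest located minimum at ωB97M-V/def2-TZVP//B3LYP-D3(BJ)/def2-SVP in the gas phase that comes to 11.1 kcal/mol.

I hold that saddle point fixed and change what I count. I begin with the vibrations. Zero-point energy is the vibrational energy a molecule holds even in its lowest state. With that term in, I have a barrier in electronic energy with zero-point energy above the reactant at its lowest located minimum at ωB97M-V/def2-TZVP//B3LYP-D3(BJ)/def2-SVP in the gas phase that comes to 10.9 kcal/mol. Enthalpy is my next stop, and there I find a barrier in enthalpy above the reactant at its lowest located minimum at ωB97M-V/def2-TZVP//B3LYP-D3(BJ)/def2-SVP in the gas phase that comes to 10.1 kcal/mol. Free energy comes next, with a barrier in free energy (harmonic, 1 atm) above the reactant at its lowest located minimum at ωB97M-V/def2-TZVP//B3LYP-D3(BJ)/def2-SVP in the gas phase that comes to 13.3 kcal/mol. Now I treat the low modes separately, and I arrive at a barrier in free energy (low modes after Grimme, 1 atm) above the reactant at its lowest located minimum at ωB97M-V/def2-TZVP//B3LYP-D3(BJ)/def2-SVP in the gas phase that comes to 12.4 kcal/mol. The standard state is the next thing I swap. In the harmonic case I stand at a barrier in free energy (harmonic, 1 M) above the reactant at its lowest located minimum at ωB97M-V/def2-TZVP//B3LYP-D3(BJ)/def2-SVP in the gas phase that comes to 13.3 kcal/mol. With the low modes treated as well, I stand at a barrier in free energy (low modes after Grimme, 1 M) above the reactant at its lowest located minimum at ωB97M-V/def2-TZVP//B3LYP-D3(BJ)/def2-SVP in the gas phase that comes to 12.4 kcal/mol.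

Now I go back to the bare electronic energy, leave the geometries alone and change the method. Keeping the structures of the saddle point and of the minima on both sides as B3LYP-D3(BJ)/def2-SVP gave them, the barrier in electronic energy above the reactant at its lowest located minimum in the gas phase is 9.2 kcal/mol at B3LYP-D3(BJ)/def2-SVP, 11.3 kcal/mol at M06-2X/6-31G(d), 11.9 kcal/mol at M06-2X/def2-TZVP, 12.4 kcal/mol at ωB97X-D/def2-TZVP and 11.1 kcal/mol at ωB97M-V/def2-TZVP. I set each of these against the level that made the geometries. In electronic energy in the gas phase, the change from B3LYP-D3(BJ)/def2-SVP to M06-2X/6-31G(d)//B3LYP-D3(BJ)/def2-SVP raises the barrier, counted from the reactant at its lowest located minimum, by 2.1 kcal/mol. Then, in electronic energy in the gas phase, the change from B3LYP-D3(BJ)/def2-SVP to M06-2X/def2-TZVP//B3LYP-D3(BJ)/def2-SVP raises the barrier, counted from the reactant at its lowest located minimum, by 2.7 kcal/mol. And in electronic energy in the gas phase, the change from B3LYP-D3(BJ)/def2-SVP to ωB97X-D/def2-TZVP//B3LYP-D3(BJ)/def2-SVP raises the barrier, counted from the reactant at its lowest located minimum, by 3.2 kcal/mol.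

Last, I surround the molecule with a continuum. Going from the gas phase to a conductor-like polarizable continuum model of toluene at B3LYP-D3(BJ)/def2-SVP, in electronic energy, lowers the barrier, counted from the reactant at its lowest located minimum, by 1.1 kcal/mol. Staying with that solvent, going from the gas phase to the SMD (solvation model based on density) continuum model of toluene at B3LYP-D3(BJ)/def2-SVP, in electronic energy, lowers the barrier, counted from the reactant at its lowest located minimum, by 1.7 kcal/mol. I turn to the second solvent. Going from the gas phase to a conductor-like polarizable continuum model of acetonitrile at B3LYP-D3(BJ)/def2-SVP, in electronic energy, lowers the barrier, counted from the reactant at its lowest located minimum, by 2.2 kcal/mol. Staying with it, going from the gas phase to the SMD (solvation model based on density) continuum model of acetonitrile at B3LYP-D3(BJ)/def2-SVP, in electronic energy, lowers the barrier, counted from the reactant at its lowest located minimum, by 2.6 kcal/mol.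

Where does the step lead once the acyl group has landed? The step shows a -6.0 kcal/mol reaction energy in electronic energy between the minima at the two ends of the path at ωB97M-V/def2-TZVP//B3LYP-D3(BJ)/def2-SVP in the gas phase. It also shows a -7.5 kcal/mol reaction energy in electronic energy between the minima at the two ends of the path at B3LYP-D3(BJ)/def2-SVP in the gas phase.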